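`CC[N+:9](=[CH2:6])[O-:3].C/[CH:7]=[CH:1]/CO`

An ethyl group sits on the nitrogen N9 of `CC[N+:9](=[CH2:6])[O-:3]`, which also carries the oxygen O3 and, through a double bond, the methylene carbon C6; in `C/[CH:7]=[CH:1]/CO` the double bond C1-C7 has a methyl group on C7 and a hydroxymethyl group on C1, the two standing trans across it. On the right of the arrow stands `CC[N:9]1[CH2:6][C@@H:1](CO)[C@H:7](C)[O:3]1`. As drawn, from left to right, this step is a 1,3-dipolar cycloaddition of a nitrone to an alkene. The nitrone is drawn with separated formal charges, plus on N9 and minus on O3, and the alkene is at the same time an alcohol, its hydroxyl group attached through the carbon next to C1. The two molecules of the left side become one molecule with a saturated five-membered ring, running N9, C6, C1, C7, O3 and back to N9. Two bonds are new on the product side: C6-C1 joins the methylene carbon of the nitrone to the alkene carbon with the hydroxymethyl group, and O3-C7 joins the nitrone oxygen to the alkene carbon with the methyl group. The two double bonds are gone: C6-N9 drops to a single bond, and C1-C7 drops to a single bond. Neither N9 nor O3 carries a formal charge in the product. C1 and C7 each keep one hydrogen and are drawn as stereocentres. All energies are electronic energies in the gas phase; only the level of the energy changes: the geometries are those of B3LYP-D3(BJ)/def2-SVP; by reaction energy is meant the difference between the separate, relaxed molecules of the two sides. At B3LYP/def2-SVP this step's reaction energy is -29.2 kcal/mol; at B3LYP-D3(BJ)/def2-SVP it is -36.2 kcal/mol: the reaction energy shifts by -7.0 kcal/mol. Over 482 counted steps of this class, the median shift is -7.4 kcal/mol, with eight of ten between -9.0 kcal/mol and -6.1 kcal/mol; this step, one of those counted, lies inside that span. With a further step of this class in hand, the estimate of the reaction energy at B3LYP-D3(BJ)/def2-SVP is the value at B3LYP/def2-SVP less 7.4 kcal/mol; the margin is 1.6 kcal/mol (how far the span above reaches from its median); that margin is on the change of level alone. Worked on this step, -29.2 kcal/mol less 7.4 kcal/mol makes -36.6 kcal/mol; the value computed at B3LYP-D3(BJ)/def2-SVP is -36.2 kcal/mol; the difference, 0.4 kcal/mol, is inside the margin.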